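On the board we have `CC[CH:4]=[N+:1]=[N-:5].C[C:7](C(=O)C(F)(F)F)=[CH2:3]>>CC[C@@H:4]1[N:1]=[N:5][C@@:7](C)(C(=O)C(F)(F)F)[CH2:3]1`. Let us read the left side atom by atom. C4 carries an ethyl group and a hydrogen, and it is joined to the central nitrogen N1, which bears the formal plus charge. N1 is joined to the terminal nitrogen N5, which bears the formal minus charge. In the other partner, C3 is a methylene end, doubly bonded to C7. C7 carries the two substituents of that double bond: a methyl group and a carbonyl group that in turn bears a trifluoromethyl group. C3 has hydrogens on it and nothing else.

The step drawn here, read from left to right, is a 1,3-dipolar cycloaddition of a diazo compound to an alkene.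

Now the right side. Two bonds form, C4-C3 and N5-C7, and the atoms C4, N1, N5, C7 and C3 close into a ring of five. C4-N1 drops to a single bond, and C3-C7 drops to a single bond. In the ring, the ethyl group stands on C4, the methyl and carbonyl groups stand on C7, and C3 is the methylene carbon between those two ring carbons.

We want to walk along the path with those two new bonds in view. Energies are given in electronic energy at B3LYP-D3(BJ)/def2-SVP in the gas phase, unless something else is named, and a barrier is counted from the complex of the two partners. By bond order is meant the Wiberg bond order in the IAO basis, by charge the IAO charge.

We put our finger on C4-C3 and N5-C7, and on the computed path the point at 4% of the stretch of the path in which the bonds change has an electronic energy at B3LYP-D3(BJ)/def2-SVP in the gas phase of 3.3 kcal/mol above the complex of the two partners, with 2.55 Å for C4-C3 (bond order 0.11), 2.78 Å for N5-C7 (0.04).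

Where does the transition state lie? The transition state comes at 31% of the stretch of the path in which the bonds change. And how far have C4-C3 and N5-C7 come there? At the transition state the two forming bonds stand, on average, at 28% of their change in bond order; under 40% counts as early and over 60% as late, so it is early; the per cent of the stretch measures something else, the place on the way.

How high is that saddle point? The calculation puts the climb to it at a barrier of 7.4 kcal/mol above the complex of the two partners, in electronic energy at B3LYP-D3(BJ)/def2-SVP in the gas phase. Beside it stands a barrier of 9.7 kcal/mol above the complex of the two partners, in electronic energy at ωB97M-V/def2-TZVP//B3LYP-D3(BJ)/def2-SVP in the gas phase.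

Do C4-C3 and N5-C7 change together or one after the other? Along the path C4-C3 changes before N5-C7. The path runs in one stage.

Now we return to C4-C3 and N5-C7 on the computed path, where the point at 52% of the stretch of the path in which the bonds change has an electronic energy at B3LYP-D3(BJ)/def2-SVP in the gas phase of 0.4 kcal/mol above the complex of the two partners, with 1.83 Å for C4-C3 (bond order 0.75), 2.35 Å for N5-C7 (0.36). At 52% of that stretch the path is not yet at its end: the energy there lies 25.4 kcal/mol above the minimum at the product end of the path. The calculation gives a reaction energy of -25.0 kcal/mol between the minima at the two ends of the path, in electronic energy at B3LYP-D3(BJ)/def2-SVP in the gas phase. On the same geometries the more reliable ωB97M-V/def2-TZVP gives this step a reaction energy of -32.9 kcal/mol.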